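Take the 4-methoxyphenyl member as drawn: `COc1ccc([C:2]2=[CH:5][CH2:1][S:6][CH:7]=[CH:8]2)cc1`. Its ring has six members, five carbons and one sulfur. The sulfur S6 has the saturated methylene carbon C1 on one side and the alkene carbon C7 on the other. Neither neighbour of sulfur bears a substituent: C1 carries two hydrogens and C7 carries one. The aryl group sits on C2, which is bonded to C5 and C8 in the ring. Counted along the ring, C2 stands two bonds from C1 and three bonds from S6.

What happens to this ring? The step is drawn as `COc1ccc([C:2]2=[CH:5][CH2:1][S:6][CH:7]=[CH:8]2)cc1>>COc1ccc(/[C:2]([CH:5]=[CH2:1])=[CH:8]/[CH:7]=[S:6])cc1`. S6-C1 breaks, and the ring opens to a chain. S6-C7 rises to a double bond, C1-C5 rises to a double bond, and C2-C8 rises to a double bond. C5-C2 drops to a single bond, and C8-C7 drops to a single bond. The same bonds change in all four members.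

What differs from member to member? Only the group on C2 differs: `N#Cc1ccc([C:2]2=[CH:5][CH2:1][S:6][CH:7]=[CH:8]2)cc1` bears 4-cyanophenyl, `[CH:7]1=[CH:8][C:2](Oc2ccccc2)=[CH:5][CH2:1][S:6]1` bears phenoxy, and `[CH:2]1=[CH:5][CH2:1][S:6][CH:7]=[CH:8]1` bears hydrogen. The 4-methoxyphenyl and 4-cyanophenyl members join C2 directly to a carbon of a benzene ring, with their methoxy or cyano group at the opposite corner of that ring. The phenoxy member joins C2 to an oxygen, and that oxygen carries the benzene ring. The hydrogen member has a bare ring carbon at this position.

What would each group do to the barrier? The forecaster reasoned that the sulfur end would keep the electron pair as S6-C1 lengthened, and that positive character would build on the carbon framework. It reasoned that C1, C2 and C7 would carry that positive character. A group on C2 that could donate density there should lower the barrier, and one that pulled density away should raise it. The forecaster judged that the phenoxy oxygen would give the strongest donation, since its lone pair would be bonded straight to C2. It expected the phenoxy member to open most easily. The forecaster thought that the 4-methoxyphenyl member would come next, since its donation would pass through the benzene ring and be weaker. Hydrogen should give neither help nor hindrance. The forecaster reasoned that the 4-cyanophenyl member would have the highest barrier, since its ring and cyano group would pull density from C2.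

How high is the climb? Energies enter here, and unless something else is named, an energy here is an electronic energy at ωB97M-V/def2-TZVP on geometries from B3LYP-D3(BJ)/def2-SVP in the gas phase, and a barrier is counted from the reactant at its lowest located minimum. Concerning the four barriers, the blind forecast that the barriers would rise in the order the phenoxy member, the 4-methoxyphenyl member, the hydrogen member and the 4-cyanophenyl member holds: in rising order of the barrier in electronic energy above the reactant at its lowest located minimum at ωB97M-V/def2-TZVP//B3LYP-D3(BJ)/def2-SVP in the gas phase: the phenoxy member, 28.5 kcal/mol; the 4-methoxyphenyl member, 30.1 kcal/mol; the hydrogen member, 31.9 kcal/mol; the 4-cyanophenyl member, 33.1 kcal/mol. These values span a range of 4.6 kcal/mol between the lowest and the highest value of the barrier in electronic energy above the reactant at its lowest located minimum at ωB97M-V/def2-TZVP//B3LYP-D3(BJ)/def2-SVP in the gas phase in the series.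

How far has the ring come apart at the saddle point? For the extent of bond change, the bond orders are of Wiberg's kind, in the IAO basis, at B3LYP-D3(BJ)/def2-SVP. The transition state is late in all four members. The optimised structures have S6-C1 at 2.59 Å at the transition state of the phenoxy member and S6-C1 at 2.60 Å at the transition state of the 4-methoxyphenyl member. The remaining two members have S6-C1 at 2.62 Å at the transition state of the hydrogen member and S6-C1 at 2.65 Å at the transition state of the 4-cyanophenyl member.

What does the opening cost from ring to open chain? In rising order of the reaction energy in electronic energy between the reactant and the product, each at its lowest located minimum at ωB97M-V/def2-TZVP//B3LYP-D3(BJ)/def2-SVP in the gas phase: the phenoxy member, 16.0 kcal/mol; the hydrogen member, 18.2 kcal/mol, and the 4-methoxyphenyl member, 18.8 kcal/mol, about the same; the 4-cyanophenyl member, 20.4 kcal/mol.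

Does the reaction energy go along with the barrier here?

Among the four members, in every pair that differs in both, the lower barrier in electronic energy above the reactant at its lowest located minimum at ωB97M-V/def2-TZVP//B3LYP-D3(BJ)/def2-SVP in the gas phase goes with the lower reaction energy between the reactant and the product, each at its lowest located minimum; in one further pair the barrier differs though the reaction energy does not.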